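Two bonds change in `C[Si-:2](C)[S@H+:5]CCc1ccccc1>>C[SiH:2](C)[S:5]CCc1ccccc1`: Si2-H5 has to be made and S5-H5 has to be broken. As drawn, from left to right, this step is a shift of a hydrogen from sulfur to silicon in the Lewis adduct of a silylene with a single thiol molecule, the second half of the insertion into the S-H bond, computed in the gas phase. In the reactant, Si2 carries two methyl groups and a single bond to S5, three bonds in all, and it bears the formal negative charge. S5 bears the formal positive charge and also has three bonds: to Si2, to H5 and to a methylene carbon of the side chain. That side chain consists of two methylene groups and ends in a phenyl ring of six carbon atoms. The two formal charges stand on neighbouring atoms, and the molecule as a whole is neutral. No hydrogen stands on Si2 in the reactant, and H5 is the one hydrogen on S5. In the drawing, Si2 and H5 are both attached to S5, so the new bond joins two neighbours of the same atom. New in the product `C[SiH:2](C)[S:5]CCc1ccccc1` is the bond Si2-H5: Si2 now has four bonds, to two methyl carbons, the former H5 and S5, and S5 has two, to Si2 and the side chain, with neither atom bearing a formal charge. Both barriers count from the reactant at its lowest located minimum, at B3LYP-D3(BJ)/def2-SVP, with geometries and harmonic frequencies of that level, as an ideal gas at 298.15 K and 1 atm; in this class one molecule passes through the saddle point. The Gibbs free energy of activation is the electronic barrier plus the changes in zero-point energy and thermal enthalpy, plus the entropy term, which is minus the temperature times the change in entropy. For this step the calculation gives 11.4 kcal/mol in electronic energy and 9.5 kcal/mol in free energy: its correction is -1.9 kcal/mol. The median of the corrections over 141 counted steps of this class is -2.2 kcal/mol; between -2.8 kcal/mol and -1.7 kcal/mol lie four of five; the step told here lies inside that range. The class's lesson for a further step: electronic barrier less 2.2 kcal/mol for the barrier in free energy; a margin of 0.6 kcal/mol covered at least four in five counted steps. Here: 9.2 kcal/mol with the median correction, 9.5 kcal/mol by the calculation: 0.3 kcal/mol apart, inside the margin.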